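The reactant `[H]/N=[C:7](\[C:6](N)=N/[H])[CH2:2][C:9](C)=O` is an open chain. At its centre stands the imine carbon C7, which carries an N-H imine nitrogen. On one side C7 is joined to the amidine carbon C6, which bears an amino group and an imine nitrogen of its own. On the other side C7 is joined to the methylene carbon C2, and C2 is joined to the ketone carbon C9, which carries a methyl group and the carbonyl oxygen. The products are `N=[C:7]=[CH2:2]`, which keeps C7 and C2, and `[H]/N=[C:6](/N)[C:9](C)=O`, in which C6 is bonded to C9. To get there, C6-C9 forms. C6-C7 breaks and C2-C9 breaks, and C2-C7 rises to a double bond. The four reacting atoms C7, C6, C9 and C2 form a ring of four atoms at the transition state.

What would one expect from the structures alone? The forecaster reasoned that nothing in the reactant eases the step. In the forecaster's view the amidine group would migrate poorly, the ketone carbon would take up a carbon only reluctantly, and the cumulated product would be costly. It reasoned that three heavy-atom bonds rearranging in a four-centre arrangement should place the barrier above those of ordinary pericyclic reactions. For the sequence, the forecaster argued that a carbon flanked by two nitrogens could best tolerate partial detachment, so C6-C7 should loosen first and C2-C9 should give way afterwards. The forecaster thought that fragmentation to products of higher energy should make the transition state late. It inferred that so uneven a sequence should give the path two stages through its single transition state.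

Two conventions come before the numbers. For the energies, unless something else is named, an energy here is an electronic energy at B3LYP-D3(BJ)/def2-SVP in the gas phase, and a barrier is counted from the minimum at the reactant end of the path. For the bonds, bond orders are Wiberg bond orders in the IAO basis and charges are IAO charges.

The path is followed from the reactant end, with attention to the three bonds of the ring that form or break. Where do the atoms stand at the start of the stretch? In the calculation, at 1% of the stretch of the path in which the bonds change the electronic energy at B3LYP-D3(BJ)/def2-SVP in the gas phase is 25.1 kcal/mol above the minimum at the reactant end of the path, with C6-C9 at 2.33 Å (bond order 0.04), C2-C9 at 1.55 Å (0.94), C6-C7 at 1.65 Å (0.87).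

The next thing to look at is the top of the path. The climb comes out as a 79.8 kcal/mol barrier in electronic energy above the minimum at the reactant end of the path at B3LYP-D3(BJ)/def2-SVP in the gas phase. A second functional on the same geometries gives an 82.3 kcal/mol barrier in electronic energy above the minimum at the reactant end of the path at ωB97M-V/def2-TZVP//B3LYP-D3(BJ)/def2-SVP in the gas phase. On the height, the blind forecast of 55.0 kcal/mol for the barrier in electronic energy above the minimum at the reactant end of the path at B3LYP-D3(BJ)/def2-SVP in the gas phase lies 24.8 kcal/mol under the calculated value.

Where along the bond changes does this top lie? The transition state lies at 42% of the stretch of the path in which the bonds change. As to its position, the blind forecast that the transition state would be late does not hold: judged by how far the bond changes have come, the transition state is central.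

Which of the two breaking bonds goes first? Each has a midpoint of change on the path: C6-C7 is half changed at 30% of the stretch of the path in which the bonds change, and C2-C9 is half changed at 67% of that stretch. The blind forecast that C6-C7 would change before C2-C9 along the path holds: along the path C2-C9 lags behind C6-C7. The forming bond can be set against the methylene-ketone bond too: along the path C2-C9 lags behind C6-C9.

Do these shifted midpoints divide the path? For its shape, the blind forecast that the path would run in two stages does not hold: along the path the bonds change in one stage.

What remains is the product side, where the bond between C2 and C9 is the one to watch. On the way to the products, at 76% of the stretch of the path in which the bonds change the electronic energy at B3LYP-D3(BJ)/def2-SVP in the gas phase is 54.7 kcal/mol above the minimum at the reactant end of the path, with C6-C9 at 1.59 Å (bond order 0.87), C2-C9 at 1.97 Å (0.35), C6-C7 at 2.55 Å (0.01).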